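For the step `C[C@@:9](C(F)F)([CH2:2][CH:4]=[CH2:8])[CH:6]=[CH2:7]>>C/[C:9](C(F)F)=[CH:6]\[CH2:7][CH2:8][CH:4]=[CH2:2]`, which bonds change between which labelled atoms, and how high is its barrier? The reactant is an open-chain diene built on the carbon C9, which bears no hydrogen and is a stereocentre. C9 carries four different groups: a methyl group, a difluoromethyl group, a vinyl group made of C6 and C7, and an allyl group made of C2, C4 and C8, joined to C9 through its methylene carbon C2. C6 and C4 each bear one hydrogen, and C7 and C8 are methylene ends. As drawn, from left to right, this step is a Cope rearrangement.

The reacting atoms run along the chain as C7, C6, C9, C2, C4, C8, with a double bond at each end of it, C6-C7 and C8-C4. One new carbon-carbon bond forms: C8-C7 joins the two methylene ends. One bond breaks: C2-C9, the single bond that ties the allyl group to C9. C6-C7 drops to a single bond, and so does C8-C4. C9-C6 rises to a double bond, and so does C4-C2. At the transition state the reacting atoms form a ring of six atoms, in the shape of a chair. The methyl and difluoromethyl groups stay on C9 throughout.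

In the product, C9 is an alkene carbon bearing those two groups and double-bonded to C6, and its stereocentre is gone. The new C8-C7 link is a pair of methylene carbons between C6 and C4, and C2 is now the methylene end of a terminal vinyl group.

Counted from the reactant at its lowest located minimum: electronic energies, gas phase, geometries from B3LYP-D3(BJ)/def2-SVP throughout. Between M06-2X/def2-TZVP and ωB97M-V/def2-TZVP this step's barrier moves by +2.1 kcal/mol: from 36.4 kcal/mol to 38.5 kcal/mol. Among the 506 steps of its class computed alike the median move is +2.2 kcal/mol; between +1.8 kcal/mol and +2.8 kcal/mol lie eight of ten: this step lies inside that span. Add the class's median to a barrier at M06-2X/def2-TZVP: in eight of ten or more of these steps the sum lay within 0.6 kcal/mol of the barrier at ωB97M-V/def2-TZVP; on a next step of the class allow for as much. Held against this step: the sum, 38.6 kcal/mol, lies 0.1 kcal/mol from the barrier at ωB97M-V/def2-TZVP, 38.5 kcal/mol: inside the allowance.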